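Notes to self, one step only. The forecaster saw the structures, the bonds that change, the level, the medium and what was asked. It saw no number of the calculation.

The step as drawn: `CS/[C:7](=[CH:4]/C)[O:3][B:8](C)C.[CH2:1]=[O:5]>>CS[C:7]([C@H:4](C)[CH2:1][O:5][B:8](C)C)=[O:3]`. As drawn, from left to right, this step is an aldol addition of a boron enolate to an aldehyde over a ring of six in which boron passes from the enolate's oxygen to the aldehyde's. Partner A is `C/[CH:4]=[C:7](\[O:3][B:8](C)C)SC`, which bears O3, C4, C7 and B8, and partner B is `[CH2:1]=[O:5]`, which bears C1 and O5.

Reading the drawing: C7 carries the methylthio group and O3, and it is double-bonded to C4, which carries a methyl group. B8 carries two methyl groups and sits on O3. On the right-hand side, C4-C1 forms, B8-O5 forms and O3-B8 breaks. C7-O3 rises to a double bond, while C4-C7 and O5-C1 each drop to a single bond.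

The forecaster reasoned that B8 would bind O5 strongly along the path and polarise the carbonyl, which should lower the barrier. It reasoned that O3 would still hold the boron fairly tightly, so O3-B8 should be only slightly stretched at the transition state. The forecaster judged formaldehyde to be the most electrophilic of aldehydes. It expected the step to be strongly exergonic, because a strong carbon-carbon bond and a stronger boron-oxygen bond would replace a weaker pi bond. The forecaster concluded that the step should have an early transition state, with C4-C1 still long and the geometry closer to reactants than to product. It expected a low barrier from the complex of the two partners.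

Now the calculation. Energies are given in free energy (harmonic, 1 M) at ωB97M-V/def2-TZVP//B3LYP-D3(BJ)/def2-SVP in the gas phase, unless something else is named, and a barrier is counted from the complex of the two partners.

Height comes first. The calculation gives a barrier in free energy (harmonic, 1 M) above the complex of the two partners at ωB97M-V/def2-TZVP//B3LYP-D3(BJ)/def2-SVP in the gas phase that comes to 5.0 kcal/mol. The blind forecast of 11.0 kcal/mol for the barrier in free energy (harmonic, 1 M) above the complex of the two partners at ωB97M-V/def2-TZVP//B3LYP-D3(BJ)/def2-SVP in the gas phase lies 6.0 kcal/mol over the calculated value. The whole step carries a reaction energy in free energy (harmonic, 1 M) between the minima at the two ends of the path at ωB97M-V/def2-TZVP//B3LYP-D3(BJ)/def2-SVP in the gas phase that comes to -35.8 kcal/mol.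

Next the saddle point itself, beginning with the carbon end of the ring. The optimised structure has C4-C1 at 2.87 Å at the transition state. The forecast of 2.25 Å for C4-C1 is 0.62 Å shorter than the calculated value. The path then closes with C4-C1 at 1.54 Å at the product end of the path.

Turn to the boron. The path opens with O3-B8 at 1.39 Å at the reactant end of the path, and the saddle point has O3-B8 at 1.44 Å at the transition state. The forecast of 1.52 Å for O3-B8 is 0.08 Å longer than the calculated value and counts as a hit. On the side of O5, the saddle point has B8-O5 at 2.00 Å, and the path closes with B8-O5 at 1.37 Å at the product end of the path. Setting the two boron contacts side by side, B8-O5 at the transition state, 2.00 Å, is longer than O3-B8, 1.44 Å.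

What does each partner pay to reach that shape? The electronic distortion energy of partner A at B3LYP-D3(BJ)/def2-SVP in the gas phase, 11.6 kcal/mol, is larger than that of partner B, 0.6 kcal/mol. Against that stands an electronic interaction energy of -16.6 kcal/mol between the two distorted partners at the transition state at B3LYP-D3(BJ)/def2-SVP in the gas phase.

Now the frontier orbitals. Partner A has the HOMO of partner A at -6.0 eV at B3LYP-D3(BJ)/def2-SVP and the LUMO of partner A at 0.0 eV at B3LYP-D3(BJ)/def2-SVP. Partner B has the HOMO of partner B at -7.4 eV at B3LYP-D3(BJ)/def2-SVP and the LUMO of partner B at -1.3 eV at B3LYP-D3(BJ)/def2-SVP. The gap from the HOMO of partner B to the LUMO of partner A at B3LYP-D3(BJ)/def2-SVP, 7.4 eV, is larger than the gap from the HOMO of partner A to the LUMO of partner B at B3LYP-D3(BJ)/def2-SVP, 4.7 eV.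

Last question: how far along the path does the saddle point sit? By bond order is meant the Wiberg bond order in the IAO basis, at B3LYP-D3(BJ)/def2-SVP. The two forming bonds stand at a bond order of 0.07 for C4-C1 at the transition state and a bond order of 0.31 for B8-O5. For the breaking bond the saddle point has a bond order of 0.96 for O3-B8. The three remaining bonds of the ring show a bond order of 1.08 for C7-O3, a bond order of 1.70 for C4-C7 and a bond order of 1.82 for O5-C1.

Bond by bond, C4-C1 has made 5% of its change in bond order, B8-O5 has made 23% of its change in bond order, and O3-B8 has made 15% of its change in bond order. On average the three forming and breaking bonds stand at 14% of their change in bond order. The blind forecast that the transition state would be early holds: the transition state is early.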